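`[BH3-:3][NH3+:4].Fc1ccc([C:8](C2CC2)=[O:5])cc1>>[BH2:3][NH2:4].Fc1ccc([C@H:8](C2CC2)[OH:5])cc1`

`[BH3-:3][NH3+:4].N#Cc1cccc([C:8](C2CC2)=[O:5])c1>>[BH2:3][NH2:4].N#Cc1cccc([C@@H:8](C2CC2)[OH:5])c1`

Taken from left to right as drawn, the one reaction is a transfer of two hydrogens from an amine borane to a carbonyl group and so is the other.

What the two reactions share is the reagent and the set of bonds that change. In the 4-fluorophenyl member and the 3-cyanophenyl member alike, the left-hand side holds the same amine borane: B3 is bonded to N4, B3 bears H3 and two other hydrogens, and N4 bears H4 and two other hydrogens. As drawn, boron carries a negative and nitrogen a positive formal charge. Beside the amine borane stands a ketone, in which C8 is double-bonded to O5 and also bonded to a cyclopropyl ring and an aryl ring.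

The right-hand side holds two molecules. One is the uncharged boron-nitrogen species, with two hydrogens on B3 and two on N4. The other is an alcohol, in which C8 carries the former H3 and O5 carries the former H4. The H4-O5 and H3-C8 bonds are new on this side, the H4-N4 and B3-H3 bonds are gone, and C8-O5 drops to a single bond.

The one group that is changed is the aryl ring on C8. In the 4-fluorophenyl member, fluorine stands at the para position of that ring; in the 3-cyanophenyl member, a cyano group stands at the meta position. On each side of each reaction, the ring is bonded directly to C8, an atom whose bonds change, and its fluorine or cyano group sits further off.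

The structures of reactants and products were optimised once, at B3LYP-D3(BJ)/def2-SVP, and both levels use them; one definition serves both members: right-hand side less left-hand side, taken between the separate, relaxed molecules of the two sides; lower means further towards the negative; at 1.0 kcal/mol or less apart, two reaction energies are too close to call; gas phase and electronic energy are common to the four reaction energies.

The 4-fluorophenyl member has a reaction energy of -12.7 kcal/mol at B3LYP-D3(BJ)/def2-SVP, the 3-cyanophenyl member one of -14.2 kcal/mol; the 3-cyanophenyl member's reaction energy is the lower of the two, by 1.5 kcal/mol.

For the reaction energy at ωB97M-V/def2-TZVP the calculation returns -15.8 kcal/mol for the 4-fluorophenyl member and -17.7 kcal/mol for the 3-cyanophenyl member: the 3-cyanophenyl member is lower in reaction energy by 1.9 kcal/mol.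

On paper, the 3-cyanophenyl member's reaction forwards and the 4-fluorophenyl member's backwards add up to an exchange, whose energy is the 3-cyanophenyl member's reaction energy less the 4-fluorophenyl member's.

On going from B3LYP-D3(BJ)/def2-SVP to ωB97M-V/def2-TZVP the reaction energy of the 4-fluorophenyl member shifts by -3.1 kcal/mol, the one of the 3-cyanophenyl member by -3.5 kcal/mol; that takes the difference from -1.5 kcal/mol to -1.9 kcal/mol: a change of 0.4 kcal/mol.

From 249 reactions of this class 271 pairs were formed and counted: a pair's difference changes by a median of 0.5 kcal/mol, against 1.7 kcal/mol for a reaction energy alone, both as sizes; in eight pairs out of ten the change is 1.3 kcal/mol or less; 198 pairs can be ranked at B3LYP-D3(BJ)/def2-SVP, and at ωB97M-V/def2-TZVP the ranking is unchanged in 183, reversed in none and lost, as too close, in 15; this pair was itself counted.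

On a further pair from this class, carry the difference at B3LYP-D3(BJ)/def2-SVP over unchanged; eight times out of ten the difference at ωB97M-V/def2-TZVP lies within 1.3 kcal/mol of that; the ranking is kept in 183 of 198 ranked pairs; for a single reaction energy the median shift is 1.7 kcal/mol, two times the difference's 0.5 kcal/mol or more; the accuracy of either level is not what these counts test.

Held against that rule, this pair's difference changes by 0.4 kcal/mol, within the rule's 1.3 kcal/mol; the 3-cyanophenyl member stays the lower member, at B3LYP-D3(BJ)/def2-SVP and at ωB97M-V/def2-TZVP.

How often such an estimate holds was counted on some computed cases of the class; for further cases it may hold less often.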